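Which groups sit on the reacting atoms in `COc1cc[c:4](-[c:3]2[n:8][o:1][c:9](=O)[o:6]2)cc1>>COc1cc[c:4]([N:8]=[C:3]=[O:6])cc1.O=[C:9]=[O:1]`? The left side is one molecule, the dioxazolone, a five-membered ring of C3, N8, O1, C9 and O6. C3 bears a para-methoxyphenyl group, joined through its ring carbon C4. C9 bears a carbonyl oxygen that carries no label, and it is bonded to both ring oxygens, O1 and O6. O1 is also bonded to N8.

The step drawn here, read from left to right, is a loss of carbon dioxide from a dioxazolone to an isocyanate (the Lossen type).

What stands on the right side? There are two molecules: the aryl isocyanate `COc1cc[c:4]([N:8]=[C:3]=[O:6])cc1` and carbon dioxide `O=[C:9]=[O:1]`. The isocyanate holds the chain of C4, N8, C3 and O6, with the para-methoxyphenyl group still on C4. Carbon dioxide holds C9, O1 and the carbonyl oxygen of the ring.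

Which bonds are new and which are gone? C4 passes from C3 to N8: C4-N8 forms and C4-C3 breaks. N8-O1 and C9-O6 break as well, and these two breaks divide the ring into two fragments.

What becomes of the oxygens that lose those ring bonds? C3-O6 rises to a double bond, and O1-C9 rises to a double bond.

One set of geometries, optimised at B3LYP-D3(BJ)/def2-SVP, serves both levels; the energies are electronic, in the gas phase; each reaction energy is taken between the separate, relaxed molecules of the two sides.

At B3LYP/def2-SVP this step's reaction energy is -42.5 kcal/mol; at B3LYP-D3(BJ)/def2-SVP it is -38.9 kcal/mol; the shift is +3.6 kcal/mol.

Within the class, over 256 counted steps, the median shift is +3.5 kcal/mol, with eight of ten between +3.2 kcal/mol and +4.2 kcal/mol; this step, one of those counted, lies inside that span.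

For a further step in this class, its reaction energy at B3LYP/def2-SVP plus 3.5 kcal/mol stands for the one at B3LYP-D3(BJ)/def2-SVP, usually to within 0.7 kcal/mol (how far that span reaches from its median); such a margin covers the move from one level to the other and says nothing of the error left at the second.

Applied to this step, the rule turns -42.5 kcal/mol into -39.0 kcal/mol (plus 3.5 kcal/mol); the value computed at B3LYP-D3(BJ)/def2-SVP is -38.9 kcal/mol; the difference, 0.1 kcal/mol, is inside the margin.

How often such an estimate holds was counted on some computed cases of the class; for further cases it may hold less often.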